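`CC(C)O[C:3](=[CH2:5])[CH2:7][S@@+:4](C)[CH2-:1]`

Each molecule is a sulfur ylide with an allyl chain. S4 carries a methyl group and the carbanionic methylene C1, and the methylene C7 ties S4 to C3, whose double bond runs to the end methylene C5. In the isopropoxy member, `CC(C)O[C:3](=[CH2:5])[CH2:7][S@@+:4](C)[CH2-:1]`, the oxygen of the isopropoxy group sits directly on C3. In the isobutyl member, `CC(C)C[C:3](=[CH2:5])[CH2:7][S@@+:4](C)[CH2-:1]`, a methylene carbon of the isobutyl group stands on that atom. Those two groups are the one change between the molecules.

What has to happen? Drawn for the isopropoxy member, the step is `CC(C)O[C:3](=[CH2:5])[CH2:7][S@@+:4](C)[CH2-:1]>>CC(C)O[C:3]([CH2:5][CH2:1][S:4]C)=[CH2:7]`. C5-C1 forms and C7-S4 breaks. C3-C7 rises to a double bond, and C5-C3 drops to a single bond. In both members the reacting atoms form a ring of five atoms at the transition state. The varied group stands on C3, next to C5 and next to C7, the atoms where a bond forms and a bond breaks.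

What should the group do to the barrier? The forecaster pictured the electron pair on C1 attacking C5, with the alkene as the acceptor. It reasoned that the oxygen on C3 would push electron density into the double bond and leave C5 less receptive. The forecaster expected the isobutyl group to leave the alkene a reasonably good acceptor. The forecaster concluded that the isobutyl member would have the lower barrier and that a clear gap would separate the two.

Unless something else is named, barriers are counted from the reactant at its lowest located minimum and given in electronic energy, in the gas phase, at ωB97M-V/def2-TZVP//B3LYP-D3(BJ)/def2-SVP. The blind forecast that the isobutyl member would have the lower barrier holds: the barrier in electronic energy above the reactant at its lowest located minimum at ωB97M-V/def2-TZVP//B3LYP-D3(BJ)/def2-SVP in the gas phase for the isopropoxy member, 10.7 kcal/mol, is higher than that for the isobutyl member, 6.9 kcal/mol. As for the size of the gap, the blind forecast of 2.5 kcal/mol for the gap by which the isobutyl member would lie below the other, both barriers taken in electronic energy above the reactant at its lowest located minimum at ωB97M-V/def2-TZVP//B3LYP-D3(BJ)/def2-SVP in the gas phase, came out 1.3 kcal/mol too small, which counts as a hit. In the calculation, the barrier in electronic energy above the reactant at its lowest located minimum at ωB97M-V/def2-TZVP//B3LYP-D3(BJ)/def2-SVP in the gas phase of the isopropoxy member lies 3.8 kcal/mol above that of the isobutyl member. The pair has a second set of barriers as well: the barrier in electronic energy above the reactant at its lowest located minimum at B3LYP-D3(BJ)/def2-SVP in the gas phase for the isobutyl member, 2.0 kcal/mol, is lower than that for the isopropoxy member, 4.8 kcal/mol.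

What do the two transition states look like? Charges are IAO charges and bond orders are Wiberg bond orders in the IAO basis, at B3LYP-D3(BJ)/def2-SVP. The transition state is early in both members.

The forming bond joins C5, the atom next to the varied group, to the ylide carbon. The saddle points carry C5-C1 at 2.84 Å at the transition state of the isopropoxy member and C5-C1 at 2.87 Å at the transition state of the isobutyl member.

The breaking bond stands on C7, the other neighbour of C3. Here C7-S4 at the transition state of the isopropoxy member, 2.38 Å, is longer than that bond at the transition state of the isobutyl member, 2.31 Å.

How far has each bond come within its own member? C7-S4 is further along than C5-C1 at the transition state of the isopropoxy member, and at the transition state of the isobutyl member, C5-C1 is less advanced than C7-S4.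

Where does the step end? The reaction energy in electronic energy between the reactant and the product, each at its lowest located minimum at ωB97M-V/def2-TZVP//B3LYP-D3(BJ)/def2-SVP in the gas phase for the isobutyl member, -54.2 kcal/mol, and that for the isopropoxy member, -53.8 kcal/mol, are about the same.

That leaves the charges on the two carbons joined by the new bond. At the ylide carbon, the charge on C1 at the transition state of the isobutyl member, -0.65 e, is more negative than that at the transition state of the isopropoxy member, -0.62 e. At the alkene end, the charge on C5 at the transition state of the isopropoxy member, -0.40 e, is more negative than that at the transition state of the isobutyl member, -0.32 e. Does the charge on C5 go along with the barrier here?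

In this pair the lower barrier in electronic energy above the reactant at its lowest located minimum at ωB97M-V/def2-TZVP//B3LYP-D3(BJ)/def2-SVP in the gas phase goes with the less negative charge on C5 at the transition state.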